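Student: For `C=CC[N:2]=[N+:8]=[N-:4].COC(=O)[C:3]#[C:7]C(F)(F)F>>C=CC[n:2]1[n:8][n:4][c:7](C(F)(F)F)[c:3]1C(=O)OC`, how high is the barrier, and how much does that number depend on the level of theory?

Tutor: Start with the bonds. Two new bonds have to be made, N2-C3 and N4-C7. N2 is the azide nitrogen that carries the allyl group, and C3 is the alkyne carbon that carries the ester group. N4 is the terminal azide nitrogen, and C7 is the alkyne carbon that carries the trifluoromethyl group. No bond has to break outright: N8 stays joined to N2 and N4, and C3 stays joined to C7. Both ends of the azide attach to the alkyne carbons, so the product has a five-membered ring.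

The step drawn here, read from left to right, is a 1,3-dipolar cycloaddition of an azide to an alkyne.

The saddle point and the minima on both sides were optimised at B3LYP-D3(BJ)/def2-SVP, and each other level is a single point on those geometries. Two questions are open. How high does each level place the saddle point above the separated molecules? And how far apart do the levels stand?

The setting, unless another is named: electronic energy, B3LYP-D3(BJ)/def2-SVP, the gas phase, with a barrier measured from the separated molecules. The starting point in the calculation is a barrier that comes to 6.9 kcal/mol in electronic energy above the separated molecules at B3LYP-D3(BJ)/def2-SVP in the gas phase. The first single point brings a barrier that comes to 10.3 kcal/mol in electronic energy above the separated molecules at M06-2X/6-31G(d)//B3LYP-D3(BJ)/def2-SVP in the gas phase. Changing the basis set gives a barrier that comes to 11.7 kcal/mol in electronic energy above the separated molecules at M06-2X/6-311+G(d,p)//B3LYP-D3(BJ)/def2-SVP in the gas phase. The next pair of levels opens with a barrier that comes to 13.1 kcal/mol in electronic energy above the separated molecules at ωB97X-D/6-311+G(d,p)//B3LYP-D3(BJ)/def2-SVP in the gas phase. Its partner has a barrier that comes to 15.8 kcal/mol in electronic energy above the separated molecules at ωB97X-D/def2-TZVP//B3LYP-D3(BJ)/def2-SVP in the gas phase. The last single point carries a barrier that comes to 12.7 kcal/mol in electronic energy above the separated molecules at ωB97M-V/def2-TZVP//B3LYP-D3(BJ)/def2-SVP in the gas phase.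

Now the reaction energies, taken in the same order. The optimised structures themselves give a reaction energy that comes to -84.8 kcal/mol in electronic energy between the separate, relaxed molecules of the two sides at B3LYP-D3(BJ)/def2-SVP in the gas phase. Beside it stand a reaction energy that comes to -90.6 kcal/mol in electronic energy between the separate, relaxed molecules of the two sides at M06-2X/6-31G(d)//B3LYP-D3(BJ)/def2-SVP in the gas phase and a reaction energy that comes to -85.2 kcal/mol in electronic energy between the separate, relaxed molecules of the two sides at M06-2X/6-311+G(d,p)//B3LYP-D3(BJ)/def2-SVP in the gas phase. Then come a reaction energy that comes to -84.7 kcal/mol in electronic energy between the separate, relaxed molecules of the two sides at ωB97X-D/6-311+G(d,p)//B3LYP-D3(BJ)/def2-SVP in the gas phase and a reaction energy that comes to -81.7 kcal/mol in electronic energy between the separate, relaxed molecules of the two sides at ωB97X-D/def2-TZVP//B3LYP-D3(BJ)/def2-SVP in the gas phase. The calculation closes this series with a reaction energy that comes to -84.4 kcal/mol in electronic energy between the separate, relaxed molecules of the two sides at ωB97M-V/def2-TZVP//B3LYP-D3(BJ)/def2-SVP in the gas phase.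

How far does each single point stand from the barrier at the geometry's own level? Take the levels once more in the same order. From B3LYP-D3(BJ)/def2-SVP to M06-2X/6-31G(d)//B3LYP-D3(BJ)/def2-SVP the barrier, counted from the separated molecules, rises by 3.4 kcal/mol; both barriers are in electronic energy in the gas phase. With the second basis set of that pair, from B3LYP-D3(BJ)/def2-SVP to M06-2X/6-311+G(d,p)//B3LYP-D3(BJ)/def2-SVP the barrier, counted from the separated molecules, rises by 4.8 kcal/mol; both barriers are in electronic energy in the gas phase. Turning to the next pair of levels, from B3LYP-D3(BJ)/def2-SVP to ωB97X-D/6-311+G(d,p)//B3LYP-D3(BJ)/def2-SVP the barrier, counted from the separated molecules, rises by 6.2 kcal/mol; both barriers are in electronic energy in the gas phase. For its partner, from B3LYP-D3(BJ)/def2-SVP to ωB97X-D/def2-TZVP//B3LYP-D3(BJ)/def2-SVP the barrier, counted from the separated molecules, rises by 8.9 kcal/mol; both barriers are in electronic energy in the gas phase. And for the last level, from B3LYP-D3(BJ)/def2-SVP to ωB97M-V/def2-TZVP//B3LYP-D3(BJ)/def2-SVP the barrier, counted from the separated molecules, rises by 5.8 kcal/mol; both barriers are in electronic energy in the gas phase.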